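`N#[C:9]/[C:7](=[CH:3]/N)[NH2:1]`

As drawn, both reactants carry a cyano group and the amino nitrogen N1 on C7, which is doubly bonded to C3. The step moves the cyano carbon C9 across that double bond: C3-C9 forms and C7-C9 breaks, and C7 is left with N1 as its only substituent besides C3. For the amino member the reaction is `N#[C:9]/[C:7](=[CH:3]/N)[NH2:1]>>N#[C:9][CH:3](N)[C-:7]=[NH2+:1]`, for the acetyl member `CC(=O)/[CH:3]=[C:7](/[C:9]#N)[NH2:1]>>CC(=O)[CH:3]([C:9]#N)[C-:7]=[NH2+:1]`. The one change sits on C3, the atom that receives the migrating group: an amino group in `N#C/C(N)=C/N`, an acetyl group in `CC(=O)/C=C(\N)C#N`.

The forecaster pictured the cyano group as travelling with its electron pair across a two-carbon frame that would carry positive charge. The forecaster reasoned that a second amino group on C3 would help N1 to carry that charge. It reasoned that the carbonyl group on C3 would disfavour such a charge. The forecaster argued that the acetyl reactant would also give up conjugation between amino group, double bond and carbonyl when C3 pyramidalizes. From the structures one would therefore expect the amino member to have the clearly lower barrier.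

For what comes next, energies are given in electronic energy at ωB97M-V/def2-TZVP//B3LYP-D3(BJ)/def2-SVP in the gas phase, unless something else is named, and a barrier is counted from the minimum at the reactant end of the path. On the order of the two members, the blind forecast that the amino member would have the lower barrier holds: the barrier in electronic energy above the minimum at the reactant end of the path at ωB97M-V/def2-TZVP//B3LYP-D3(BJ)/def2-SVP in the gas phase for the amino member, 66.6 kcal/mol, is lower than that for the acetyl member, 75.9 kcal/mol. Regarding the size of the difference: the blind forecast of 7.0 kcal/mol for the gap by which the amino member would lie below the other, both barriers taken in electronic energy above the minimum at the reactant end of the path at ωB97M-V/def2-TZVP//B3LYP-D3(BJ)/def2-SVP in the gas phase, came out 2.3 kcal/mol too small. Put from one member to the other, the barrier in electronic energy above the minimum at the reactant end of the path at ωB97M-V/def2-TZVP//B3LYP-D3(BJ)/def2-SVP in the gas phase of the acetyl member lies 9.3 kcal/mol above that of the amino member.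

The group that was changed stands on C3. The bond to ask about next is C3-C9. In the optimised saddle points, C3-C9 at the transition state of the acetyl member, 1.59 Å, is shorter than that bond at the transition state of the amino member, 1.64 Å. To judge how far a bond has come, bond orders are Wiberg bond orders in the IAO basis, at B3LYP-D3(BJ)/def2-SVP. By that count, the share of its change in bond order that C3-C9 has made at the transition state of the amino member, 64%, is smaller than that at the transition state of the acetyl member, 70%. The departing bond C7-C9 lies one atom away from the substituent, and the calculation finds that the share of its change in bond order that C7-C9 has made at the transition state of the amino member, 48%, is larger than that at the transition state of the acetyl member, 40%. Within the acetyl member, C3-C9 is further along than C7-C9 at the transition state of the acetyl member. As to the place of the saddle point on the path, the transition state is central in both members. At the end of the step, the reaction energy in electronic energy between the minima at the two ends of the path at ωB97M-V/def2-TZVP//B3LYP-D3(BJ)/def2-SVP in the gas phase for the acetyl member, 43.5 kcal/mol, is higher than that for the amino member, 38.0 kcal/mol.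

That leaves the length of the breaking bond, where C7-C9 at the transition state of the acetyl member, 1.64 Å, is shorter than that bond at the transition state of the amino member, 1.70 Å. How does the C7-C9 distance at the transition state go with the barrier?

In this pair the lower barrier in electronic energy above the minimum at the reactant end of the path at ωB97M-V/def2-TZVP//B3LYP-D3(BJ)/def2-SVP in the gas phase goes with the longer C7-C9 distance at the transition state.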